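On the left of `COC(=O)[C:7](C(C)=O)=[N+:3]=[N-:9].c1coc(C[C:5]#[CH:4])n1>>COC(=O)[C@:7]1(C(C)=O)[N:3]=[N:9][CH:4]=[C:5]1Cc1ncco1`, C7 carries an ester group and an acetyl group, and it is bonded to N3, which is bonded to N9. In the other molecule, C4 is the terminal alkyne carbon with its hydrogen. C5 is the inner alkyne carbon, and a methylene group links it to an oxazole ring.

What is the step? The step drawn here, read from left to right, is a 1,3-dipolar cycloaddition of a diazo compound to an alkyne. Two bonds form, C7-C5 and N9-C4. The product has a five-membered ring, and C7 stands in that ring with both carbonyl groups still on it.

How hard should the step be? The forecaster reasoned that the two carbonyl groups should stabilize the diazo compound and leave it sluggish. It reasoned that the oxazole ring should be too remote to conjugate with the triple bond, so the alkyne should count as unactivated. It expected an extra cost at the diazo carbon on its way to a quaternary centre.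

And how much energy should the step release? The forecaster judged that trading pi bonds for two new sigma bonds should release energy. It thought the quaternary carbon should give some of that back, and it reasoned that the carbonyl groups would lose their conjugation with the diazo unit.

How high is the barrier, then? Throughout what comes next, energies are given in electronic energy at ωB97M-V/def2-TZVP//B3LYP-D3(BJ)/def2-SVP in the gas phase and a barrier is counted from the separated molecules, unless something else is named. The climb to the saddle point comes out as a 23.4 kcal/mol barrier at ωB97M-V/def2-TZVP//B3LYP-D3(BJ)/def2-SVP in the gas phase, in electronic energy, above the separated molecules. The blind forecast of 24.0 kcal/mol for the barrier in electronic energy above the separated molecules at ωB97M-V/def2-TZVP//B3LYP-D3(BJ)/def2-SVP in the gas phase proved 0.6 kcal/mol too high, which counts as a hit.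

From where is that climb counted? The two partners also form a complex at the reactant end of the path, and this minimum serves as a second starting point, with a 27.5 kcal/mol barrier at ωB97M-V/def2-TZVP//B3LYP-D3(BJ)/def2-SVP in the gas phase, in electronic energy, above the complex of the two partners. Counted from the complex of the two partners the barrier in electronic energy at B3LYP-D3(BJ)/def2-SVP in the gas phase is 8.4 kcal/mol higher than counted from the separated molecules. The depth of the complex is no sharp number here: in a double-zeta basis close partners borrow each other's basis functions, and that lowers both the complex and the transition state by a few kcal/mol against the separated molecules.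

How much does the method matter? Level after level on the same structures (the saddle point and the minima on both sides, from B3LYP-D3(BJ)/def2-SVP), the barrier in electronic energy above the separated molecules in the gas phase reads 15.6 kcal/mol at B3LYP-D3(BJ)/def2-SVP, 20.0 kcal/mol at M06-2X/6-31G(d), 15.5 kcal/mol at PBE0-D3(BJ)/def2-SVP, 23.9 kcal/mol at ωB97X-D/6-311+G(d,p) and 23.4 kcal/mol at ωB97M-V/def2-TZVP. Set against the geometry's own level, from B3LYP-D3(BJ)/def2-SVP to M06-2X/6-31G(d)//B3LYP-D3(BJ)/def2-SVP the barrier, counted from the separated molecules, rises by 4.4 kcal/mol; both barriers are in electronic energy in the gas phase. Likewise, from B3LYP-D3(BJ)/def2-SVP to ωB97X-D/6-311+G(d,p)//B3LYP-D3(BJ)/def2-SVP the barrier, counted from the separated molecules, rises by 8.3 kcal/mol; both barriers are in electronic energy in the gas phase. In the remaining comparison, from B3LYP-D3(BJ)/def2-SVP to PBE0-D3(BJ)/def2-SVP//B3LYP-D3(BJ)/def2-SVP the barrier, counted from the separated molecules, moves by 0.1 kcal/mol: the two values count as about the same; both barriers are in electronic energy in the gas phase.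

What does a continuum medium do to the barrier? Going from the gas phase to a conductor-like polarizable continuum model of toluene at B3LYP-D3(BJ)/def2-SVP, in electronic energy, moves the barrier, counted from the separated molecules, by 1.0 kcal/mol: the two values count as about the same. With the second model of that solvent, going from the gas phase to the SMD (solvation model based on density) continuum model of toluene at B3LYP-D3(BJ)/def2-SVP, in electronic energy, moves the barrier, counted from the separated molecules, by 0.9 kcal/mol: the two values count as about the same. For the other solvent, going from the gas phase to a conductor-like polarizable continuum model of acetonitrile at B3LYP-D3(BJ)/def2-SVP, in electronic energy, raises the barrier, counted from the separated molecules, by 1.6 kcal/mol. Its second model agrees in direction: going from the gas phase to the SMD (solvation model based on density) continuum model of acetonitrile at B3LYP-D3(BJ)/def2-SVP, in electronic energy, raises the barrier, counted from the separated molecules, by 1.1 kcal/mol.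

Where does the step lead? The path shows a reaction energy of -34.8 kcal/mol at B3LYP-D3(BJ)/def2-SVP in the gas phase, in electronic energy, between the minima at the two ends of the path. The same path carries a reaction energy of -39.2 kcal/mol at ωB97M-V/def2-TZVP//B3LYP-D3(BJ)/def2-SVP in the gas phase, in electronic energy, between the minima at the two ends of the path. The step has a reaction energy of -43.3 kcal/mol at ωB97M-V/def2-TZVP//B3LYP-D3(BJ)/def2-SVP in the gas phase, in electronic energy, between the separate, relaxed molecules of the two sides. The blind forecast of -31.0 kcal/mol for the reaction energy in electronic energy between the separate, relaxed molecules of the two sides at ωB97M-V/def2-TZVP//B3LYP-D3(BJ)/def2-SVP in the gas phase proved 12.3 kcal/mol too high.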